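`CC(=O)[C:5]#[N+:6][O-:4].C/[CH:3]=[N:8]/C`

An acetyl group sits on C5 of the nitrile oxide `CC(=O)C#[N+][O-]`, and the imine `C/[CH:3]=[N:8]/C` carries a methyl group on C3 and another on N8; the reaction as drawn is `CC(=O)[C:5]#[N+:6][O-:4].C/[CH:3]=[N:8]/C>>CC(=O)[C:5]1=[N:6][O:4][C@H:3](C)[N:8]1C`. The step drawn here, read from left to right, is a 1,3-dipolar cycloaddition of a nitrile oxide to an imine. The nitrile oxide supplies three reacting atoms, C5, N6 and O4. C5 is joined to N6 by a triple bond, N6 carries a formal positive charge and O4 a formal negative charge. The carbonyl group of the acetyl substituent stands directly next to C5, and its carbon-oxygen double bond appears unchanged in the product. The imine supplies two reacting atoms, C3 and N8, joined by a double bond. C3 bears one hydrogen and one methyl group, N8 one methyl group, and the two methyl groups are drawn trans across that double bond. Neither molecule contains a ring. Two bonds form in this step: C5-N8 joins the carbon end of the nitrile oxide to the imine nitrogen, and O4-C3 joins its oxygen end to the imine carbon. In the same step C5-N6 drops from a triple to a double bond, and N8-C3 drops to a single bond. At the saddle point the reacting atoms C5, N6, O4, C3 and N8 form a ring of five atoms. The product is a neutral five-membered ring closed by the two new bonds, and the formal charges of the nitrile oxide are gone. C3 is now a stereocentre, drawn with a defined configuration, and N8 now bears three carbon atoms.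

Both barriers are electronic energies in the gas phase, counted from the separated molecules, on geometries from B3LYP-D3(BJ)/def2-SVP. +4.5 kcal/mol: by so much this step's barrier moves from B3LYP-D3(BJ)/def2-SVP, 4.3 kcal/mol, to ωB97M-V/def2-TZVP, 8.8 kcal/mol. The class's own record, 50 steps computed alike: a median move of +4.3 kcal/mol, eight of ten from +3.3 kcal/mol to +5.4 kcal/mol: this step lies inside that span. In eight of ten or more of these steps the class's median, added to the barrier at B3LYP-D3(BJ)/def2-SVP, gave the barrier at ωB97M-V/def2-TZVP to within 1.1 kcal/mol: on a next step of the class computed alike allow for that much. On this step itself 4.3 kcal/mol with the median added gives 8.6 kcal/mol, 0.2 kcal/mol from the 8.8 kcal/mol at ωB97M-V/def2-TZVP: within that allowance; taken as it is, the barrier at B3LYP-D3(BJ)/def2-SVP misses that at ωB97M-V/def2-TZVP by 4.5 kcal/mol; this step is itself among the 50 steps counted.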